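Look at the drawing before anything else: `c1cc([C:2]#[CH:6])ccn1.C[S:7][OH:4]>>C[S@:7]([C:2](c1ccncc1)=[CH2:6])=[O:4]`. On the left, C2 and C6 are the two carbons of the triple bond. C2 carries the pyridine ring, whose nitrogen stands opposite the ring carbon bonded to C2, and C6 is the end carbon with one hydrogen of its own. In the second molecule, S7 carries a methyl group and O4, and O4 carries H4. What do you see on the right? The former H4 is bonded to C6, S7 is bonded to C2, and O4 stays on S7, now drawn with a double bond. So C6-H4 forms, C2-S7 forms and O4-H4 breaks. C6-C2 is drawn triple on the left and double on the right.

The step drawn here, read from left to right, is a syn addition of a sulfenic acid to an alkyne over five centres, giving the vinyl sulfoxide.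

Now the questions for today. How high is the barrier of this one saddle point? Is there just one number for it, or does the number move when you keep the structures and change the method? And what happens when a continuum surrounds the molecules?

Energies are given in electronic energy at ωB97M-V/def2-TZVP//B3LYP-D3(BJ)/def2-SVP in the gas phase and a barrier is counted from the separated molecules, unless something else is named. The step has a barrier that comes to 12.1 kcal/mol in electronic energy above the separated molecules at ωB97M-V/def2-TZVP//B3LYP-D3(BJ)/def2-SVP in the gas phase.

Next, keep the geometries and change the level: on the geometries optimised at B3LYP-D3(BJ)/def2-SVP, the saddle point's and those of the minima on both sides, the barrier in electronic energy above the separated molecules in the gas phase comes to 6.1 kcal/mol at B3LYP-D3(BJ)/def2-SVP, 13.7 kcal/mol at B3LYP/6-31G(d), 14.9 kcal/mol at ωB97X-D/6-311+G(d,p) and 12.1 kcal/mol at ωB97M-V/def2-TZVP. How does each of two of these stand against the geometry's own level? For the first of them, from B3LYP-D3(BJ)/def2-SVP to B3LYP/6-31G(d)//B3LYP-D3(BJ)/def2-SVP the barrier, counted from the separated molecules, rises by 7.6 kcal/mol; both barriers are in electronic energy in the gas phase. For the second, from B3LYP-D3(BJ)/def2-SVP to ωB97X-D/6-311+G(d,p)//B3LYP-D3(BJ)/def2-SVP the barrier, counted from the separated molecules, rises by 8.8 kcal/mol; both barriers are in electronic energy in the gas phase.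

Now bring in the continuum, with two solvents and two models of each. Take the first model of the first solvent: at B3LYP-D3(BJ)/def2-SVP, in electronic energy, a conductor-like polarizable continuum model of acetonitrile in place of the gas phase raises the barrier, counted from the separated molecules, by 3.0 kcal/mol. Here is the second model of that solvent: at B3LYP-D3(BJ)/def2-SVP, in electronic energy, the SMD (solvation model based on density) continuum model of acetonitrile in place of the gas phase raises the barrier, counted from the separated molecules, by 3.0 kcal/mol. Change the solvent, and you have this: at B3LYP-D3(BJ)/def2-SVP, in electronic energy, a conductor-like polarizable continuum model of toluene in place of the gas phase raises the barrier, counted from the separated molecules, by 1.7 kcal/mol. Its second model completes the set: at B3LYP-D3(BJ)/def2-SVP, in electronic energy, the SMD (solvation model based on density) continuum model of toluene in place of the gas phase raises the barrier, counted from the separated molecules, by 1.8 kcal/mol.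

Where does the step lead? It ends at the vinyl sulfoxide `C=C(c1ccncc1)[S@@](C)=O`. The step has a reaction energy of -18.3 kcal/mol in electronic energy between the minima at the two ends of the path at B3LYP-D3(BJ)/def2-SVP in the gas phase. The calculation also gives a reaction energy of -25.3 kcal/mol in electronic energy between the minima at the two ends of the path at ωB97M-V/def2-TZVP//B3LYP-D3(BJ)/def2-SVP in the gas phase.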